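Start with the groups on the reacting atoms in `CCC[C:2](=[CH2:7])[N-:8][N+:6]#[C:1]C>>CCC[C:2]1=[N:8][N:6]=[C:1](C)[CH2:7]1`: you see a propyl chain on C2, a methyl group on C1 and two hydrogens on the terminal carbon C7. As drawn, from left to right, this step is a 1,5-electrocyclisation of an N-vinyl nitrile imine. What is the reactant, then? It is an open chain of five atoms, C7, C2, N8, N6 and C1, with the propyl chain as a branch and the methyl group at one end. Walk along it with me. C7 is doubly bonded to C2. C2 carries a single bond to N8, and N8 bears a formal negative charge. N8 is singly bonded to N6, N6 bears a formal positive charge, and N6 is triply bonded to C1. The two formal charges cancel, so the molecule as a whole is neutral. Which atoms can you join? Look at the two ends of the chain, C7 and C1: they share no bond in the reactant. C1-C7 forms, and it is the one new bond of the step. Does anything break? No bond breaks, and no atom leaves, so the product is an isomer of the reactant. The remaining changes are changes of bond order in the drawing. C2-C7 drops to a single bond, N8-C2 rises to a double bond, and C1-N6 is drawn triple on the left and double on the right. What is new in the product? It is a five-membered ring that carries no formal charges, with C7 as its methylene carbon, the propyl chain on C2 and the methyl group on C1. On geometries from B3LYP-D3(BJ)/def2-SVP throughout: electronic energies in the gas phase, with barriers from the reactant at its lowest located minimum. At B3LYP/def2-SVP this step's barrier is 18.7 kcal/mol, at B3LYP-D3(BJ)/def2-SVP 18.1 kcal/mol: a move by -0.6 kcal/mol. Among the 100 steps of its class computed alike the median move is -1.5 kcal/mol; between -2.0 kcal/mol and -0.7 kcal/mol lie eight of ten: this step lies over the upper end of that span. In eight of ten or more of these steps the class's median, added to the barrier at B3LYP/def2-SVP, gave the barrier at B3LYP-D3(BJ)/def2-SVP to within 0.8 kcal/mol: on a next step of the class computed alike allow for that much. On this step itself 18.7 kcal/mol with the median added gives 17.2 kcal/mol, 0.9 kcal/mol from the 18.1 kcal/mol at B3LYP-D3(BJ)/def2-SVP: outside that allowance; without the median added the miss is 0.6 kcal/mol; this step is itself among the 100 steps counted.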